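How high is the barrier for this step? Begin with the drawing: `[Pd+:1](<-[P:6](C(C)(C)C)(C(C)(C)C)C)(<-[OH:3][B-:2]1(OCCO1)[c:5]1ccc(F)cc1)[c:4]1cocc1/C=N/Nc1cc(C(F)(F)F)nc2c(C(F)(F)F)cccc21>>[Pd:1]([c:5]1ccc(F)cc1)([c:4]1c(/C=N/Nc2cc(C(F)(F)F)nc3c2cccc3C(F)(F)F)coc1)(<-[P:6](C)(C(C)(C)C)C(C)(C)C)<-[OH:3][B:2]1OCCO1`

Pd1 carries the furan carbon C4, the phosphorus P6 and the hydroxyl oxygen O3. The furan also bears a hydrazone chain that ends on a quinoline with two trifluoromethyl groups. O3 links Pd1 to B2, which sits in a five-membered ring with two oxygens and also holds the para-fluorophenyl ring through C5.

What happens here is a transmetalation from boron to palladium. P6 belongs to di-tert-butylmethylphosphine. At the start C5 is bound to B2 and already reaches the fourth site on Pd1. The origin of energies and geometries is OrbMol v2 (a neural network potential). Before those results, take the forecast made from the drawing alone.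

The forecaster read the start as a tight, charge-separated pair, a cationic palladium held to a borate through the bridging hydroxyl, with the ipso carbon already leaning onto the vacant site. It reasoned that much of the usual reorganisation was already done, as no ligand had to leave and the four-membered ring through Pd1, O3, B2 and C5 was already closed. What remained, it judged, was a slide of C5 from B2 to Pd1, with B2 flattening towards a three-coordinate ester as its ring oxygens donated into the emptying orbital. It took O3 to be a weak donor opposite the strongly donating furyl carbon C4, loosely held, which made the bridge flexible and helped B2 pull away. It gave the para-fluoro group little effect and judged the step clearly downhill, with the electrophilic cationic metal and the neutralising of charge both favouring transfer. The tert-butyl groups and the furyl substituent were thought to cost little, as the start already carried their strain. It settled on a modest barrier, as the strained ring still had to distort, and on a saddle point fairly early to midway, with the forming bond already near its final length.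

Now open the calculation. Counting starts at the starting form, with gas-phase electronic energy. The answer to the student's question is an 11.3 kcal/mol barrier. One initial conformer underlies the barrier. The guess of 10.5 kcal/mol for the barrier was 0.8 kcal/mol too low. The end minus the start is -0.7 kcal/mol, too little to call one the lower. At this level the step comes out closer to thermoneutral than the forecaster's guess of clearly downhill. The potential approximates ωB97M-V/def2-TZVPD.

Now follow the atoms. The bond Pd1-C5 is completed, and C5-B2 is lost. Pd1-C5 is 2.36 Å before the step, 2.14 Å in the transition structure and 2.03 Å after the step. On the forming bond at the saddle point the forecaster said 2.20 Å, which is 0.06 Å too long. Before the step C5-B2 is 1.64 Å, at the saddle point 2.03 Å. On the breaking bond at the transition state the forecaster named 1.95 Å, which is 0.08 Å too short.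

The remaining geometry completes the picture. Around Pd1, C5 faces P6 and O3 faces C4 at the transition state. At the transition state the angle C4-Pd1-C5 comes to 87°; it is 104° before the step and 82° after the step. At the saddle point Pd1-C4 stands at 1.97 Å; it is 1.97 Å before the step and 1.98 Å after the step. The total of the angles between the oxygens at B2 moves from 326° through 342° at the saddle to 360°. The other steps of the cycle were not calculated.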